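Study notes, barrier bookkeeping. Start with what hangs on the reacting atoms. In `C[N+:2](=[CH2:1])[N-:3]C(=O)C(F)(F)F`, N2 carries a formal positive charge, a methyl group and a double bond to the methylene carbon C1. Its neighbour N3 carries the formal negative charge and a trifluoroacetyl group, whose trifluoromethyl group sits on the carbonyl carbon. In `N#CC[CH:6]=[CH2:9]`, C6 carries the cyanomethyl group, and C9 is the bare methylene end of the alkene.

The whole step as drawn: `C[N+:2](=[CH2:1])[N-:3]C(=O)C(F)(F)F.N#CC[CH:6]=[CH2:9]>>C[N:2]1[CH2:1][C@@H:6](CC#N)[CH2:9][N:3]1C(=O)C(F)(F)F`.

As drawn, from left to right, this step is a 1,3-dipolar cycloaddition of an azomethine imine to an alkene.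

Two bonds form, C1-C6 and N3-C9. In the drawing, C1-N2 drops to a single bond and C6-C9 drops to a single bond. The two formal charges are gone from the drawn product, which holds a five-membered ring with both nitrogens side by side.

Now the open questions. How high does the saddle point of this step lie? Once that has an answer, how many numbers can honestly go by the name of barrier for one and the same structure? How far apart do they lie?

Bookkeeping for these notes: the setting, unless another is named: electronic energy, ωB97M-V/def2-TZVP//B3LYP-D3(BJ)/def2-SVP, the gas phase, with a barrier measured from the separated molecules. The transition state here has the endo shape, and the calculation gives it a barrier of 11.2 kcal/mol at ωB97M-V/def2-TZVP//B3LYP-D3(BJ)/def2-SVP in the gas phase, in electronic energy, above the separated molecules.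

Next, hold the structures fixed and swap the level. Keeping the structures of the saddle point and of the minima on both sides as B3LYP-D3(BJ)/def2-SVP gave them, the barrier in electronic energy above the separated molecules in the gas phase is 4.3 kcal/mol at B3LYP-D3(BJ)/def2-SVP, 13.5 kcal/mol at B3LYP/6-31G(d), 9.5 kcal/mol at B3LYP-D3(BJ)/def2-TZVP, 11.7 kcal/mol at ωB97X-D/def2-TZVP and 11.2 kcal/mol at ωB97M-V/def2-TZVP.

My reference for the shifts is the level that produced the geometries. Start with the first comparison. Set against B3LYP-D3(BJ)/def2-SVP, B3LYP/6-31G(d)//B3LYP-D3(BJ)/def2-SVP raises the barrier, counted from the separated molecules, by 9.2 kcal/mol; both barriers are in electronic energy in the gas phase.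

Same structures, next comparison. Set against B3LYP-D3(BJ)/def2-SVP, B3LYP-D3(BJ)/def2-TZVP//B3LYP-D3(BJ)/def2-SVP raises the barrier, counted from the separated molecules, by 5.2 kcal/mol; both barriers are in electronic energy in the gas phase.

One more for the notes. Set against B3LYP-D3(BJ)/def2-SVP, ωB97X-D/def2-TZVP//B3LYP-D3(BJ)/def2-SVP raises the barrier, counted from the separated molecules, by 7.4 kcal/mol; both barriers are in electronic energy in the gas phase.

Now the far end of the path, the ring `CN1C[C@@H](CC#N)CN1C(=O)C(F)(F)F`. The step has a -35.1 kcal/mol reaction energy at B3LYP-D3(BJ)/def2-SVP in the gas phase, in electronic energy, between the minima at the two ends of the path. It also has a -37.6 kcal/mol reaction energy at ωB97M-V/def2-TZVP//B3LYP-D3(BJ)/def2-SVP in the gas phase, in electronic energy, between the minima at the two ends of the path.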